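`COc1ccc([S@@:4](=O)[O:9][CH2:6][C:5]#[CH:2])cc1`

I read the drawing. S4 carries a para-methoxyphenyl ring, one doubly bonded oxygen and O9. O9 sits on the methylene carbon C6. C6 is joined to C5, and C5 is triple-bonded to the terminal carbon C2. I write the step down: `COc1ccc([S@@:4](=O)[O:9][CH2:6][C:5]#[CH:2])cc1>>COc1ccc([S@:4](=O)([CH:2]=[C:5]=[CH2:6])=[O:9])cc1`.

As drawn, from left to right, this step is a [2,3] rearrangement of a propargyl sulfinate to an allenyl sulfone.

I commit to the bonds. C2-S4 forms and C6-O9 breaks. C5-C6 rises to a double bond, and O9-S4 rises to a double bond. The triple bond between C2 and C5 is drawn as a double bond in the product. At the transition state the reacting atoms form a ring of five atoms.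

How high is the climb? The forecaster reasoned that the sulfur lone pair would attack C2 readily. It reasoned that the propargylic carbon-oxygen bond would be weak and polarized. The forecaster judged that a loop of five atoms would close comfortably. The forecaster thought the para-methoxyphenyl group would slightly ease the attack of S4 on C2. The forecaster expected a downhill step. It reasoned that the allene would cost a little, and that the new sulfur-oxygen double bond and carbon-sulfur bond would outweigh that cost.

Now I fix the convention: barriers are counted from the reactant at its lowest located minimum; unless something else is named they are given in electronic energy, in the gas phase, at ωB97M-V/def2-TZVP//B3LYP-D3(BJ)/def2-SVP. I begin with the bare electronic energy, where the calculation finds a barrier in electronic energy above the reactant at its lowest located minimum at ωB97M-V/def2-TZVP//B3LYP-D3(BJ)/def2-SVP in the gas phase that comes to 27.6 kcal/mol. As for the climb itself, the blind forecast of 22.0 kcal/mol for the barrier in electronic energy above the reactant at its lowest located minimum at ωB97M-V/def2-TZVP//B3LYP-D3(BJ)/def2-SVP in the gas phase came out 5.6 kcal/mol too low.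

I go through the kinds of energy. Zero-point energy is the vibrational energy a molecule keeps even at absolute zero. With that term in, I reach a barrier in electronic energy with zero-point energy above the reactant at its lowest located minimum at ωB97M-V/def2-TZVP//B3LYP-D3(BJ)/def2-SVP in the gas phase that comes to 27.5 kcal/mol. Going from electronic energy to electronic energy with zero-point energy at B3LYP-D3(BJ)/def2-SVP in the gas phase moves the barrier, counted from the reactant at its lowest located minimum, by 0.1 kcal/mol, which counts as about the same. Enthalpy comes next, and I write down a barrier in enthalpy above the reactant at its lowest located minimum at ωB97M-V/def2-TZVP//B3LYP-D3(BJ)/def2-SVP in the gas phase that comes to 26.6 kcal/mol. Then free energy: I get a barrier in free energy (harmonic, 1 atm) above the reactant at its lowest located minimum at ωB97M-V/def2-TZVP//B3LYP-D3(BJ)/def2-SVP in the gas phase that comes to 29.4 kcal/mol. Going from electronic energy to free energy (harmonic, 1 atm) at B3LYP-D3(BJ)/def2-SVP in the gas phase raises the barrier, counted from the reactant at its lowest located minimum, by 1.8 kcal/mol. Now the low modes: I take a barrier in free energy (low modes after Grimme, 1 atm) above the reactant at its lowest located minimum at ωB97M-V/def2-TZVP//B3LYP-D3(BJ)/def2-SVP in the gas phase that comes to 28.7 kcal/mol. The standard state is the remaining setting. I note a barrier in free energy (harmonic, 1 M) above the reactant at its lowest located minimum at ωB97M-V/def2-TZVP//B3LYP-D3(BJ)/def2-SVP in the gas phase that comes to 29.4 kcal/mol. Beside it I note a barrier in free energy (low modes after Grimme, 1 M) above the reactant at its lowest located minimum at ωB97M-V/def2-TZVP//B3LYP-D3(BJ)/def2-SVP in the gas phase that comes to 28.7 kcal/mol. Going from electronic energy to free energy (harmonic, 1 M) at B3LYP-D3(BJ)/def2-SVP in the gas phase raises the barrier, counted from the reactant at its lowest located minimum, by 1.8 kcal/mol.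

Now I change the method. The barrier in electronic energy above the reactant at its lowest located minimum in the gas phase, always with the saddle point and the minima on both sides as optimised at B3LYP-D3(BJ)/def2-SVP, comes to 31.7 kcal/mol at B3LYP-D3(BJ)/def2-SVP, 31.1 kcal/mol at B3LYP/6-31G(d), 32.8 kcal/mol at ωB97X-D/6-311+G(d,p), 26.9 kcal/mol at ωB97X-D/def2-TZVP and 27.6 kcal/mol at ωB97M-V/def2-TZVP. I check each shift in turn. To begin, set against B3LYP-D3(BJ)/def2-SVP, B3LYP/6-31G(d)//B3LYP-D3(BJ)/def2-SVP moves the barrier, counted from the reactant at its lowest located minimum, by 0.6 kcal/mol, which counts as about the same, both in electronic energy in the gas phase. Then, set against B3LYP-D3(BJ)/def2-SVP, ωB97X-D/6-311+G(d,p)//B3LYP-D3(BJ)/def2-SVP raises the barrier, counted from the reactant at its lowest located minimum, by 1.1 kcal/mol, both in electronic energy in the gas phase. And finally, set against B3LYP-D3(BJ)/def2-SVP, ωB97X-D/def2-TZVP//B3LYP-D3(BJ)/def2-SVP lowers the barrier, counted from the reactant at its lowest located minimum, by 4.8 kcal/mol, both in electronic energy in the gas phase.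

I follow the step to its end. The path closes with a -14.9 kcal/mol reaction energy in electronic energy between the minima at the two ends of the path at ωB97M-V/def2-TZVP//B3LYP-D3(BJ)/def2-SVP in the gas phase. The separated species give a -14.9 kcal/mol reaction energy in electronic energy between the separate, relaxed molecules of the two sides at ωB97M-V/def2-TZVP//B3LYP-D3(BJ)/def2-SVP in the gas phase. I also note a -2.4 kcal/mol reaction energy in electronic energy between the minima at the two ends of the path at B3LYP-D3(BJ)/def2-SVP in the gas phase. The blind forecast of -21.0 kcal/mol for the reaction energy in electronic energy between the separate, relaxed molecules of the two sides at ωB97M-V/def2-TZVP//B3LYP-D3(BJ)/def2-SVP in the gas phase came out 6.1 kcal/mol too low.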